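Here is the step on the board: `[CH:9](COc1[c:3]c2c([C@@H](CCl)CN2C(OC(C)(C)C)=O)c2oc(nc12)C(OC)=O)=[CH2:8]>>O=C(c1oc2c(c3OC[C@H:9]([c:3]3c3N(C[C@@H](c23)CCl)C(=O)OC(C)(C)C)[CH2:8])n1)OC`. Let us read the neighbourhood of the reacting atoms. C3 is a ring carbon with an open valence, the radical centre as drawn. One of its ring neighbours carries the oxygen of the allyl ether, and the other carries the nitrogen with the tert-butyl carbamate group. C9 is the inner alkene carbon of the allyl group, tied to that oxygen through a methylene group, and C8 is the terminal alkene carbon.

This is a five-membered ring closure by an aryl radical on an allyl group.

What has to change? C9-C3 forms, and C8-C9 turns into a single bond. The drawing shows no bond breaking, and the product carries its unpaired electron on C8. So we have two questions about geometry. How long is the forming bond at the saddle point? How far has the alkene bond stretched there?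

We begin with the alkene, where the calculation yields C8-C9 at 1.32 Å in the path's first minimum. The structure we came for has C9-C3 at 2.34 Å at the saddle point and C8-C9 at 1.34 Å at the saddle. The closed ring has C9-C3 of length 1.52 Å at the path's end and C8-C9 at 1.48 Å at the end of the path.

Now we can ask how high the climb is and where the step finishes. One note before the energies: barriers start from the reactant-side minimum, in gas-phase free energy (Grimme's treatment of low modes, 1 atm and 298 K). The source of geometries and energies is OrbMol v2, which is a neural network potential.

The calculation returns a barrier of 3.6 kcal/mol. For the whole step we compute a reaction energy of -32.0 kcal/mol, from one end of the path to the other. The barrier is that of one initial conformer. The potential approximates ωB97M-V in def2-TZVPD.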